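`COC(=O)Oc1c[cH:3][cH:8][cH:9][c:1]1[O:11][CH2:4][CH:7]=[CH2:5]`

Start with what sits around the reacting atoms. Ring carbon C1 carries O11, and O11 carries the allyl chain: first the methylene C4, then C7 in the middle, then the terminal methylene C5. One neighbour of C1 in the ring is C9, which bears only a hydrogen. The other neighbour bears the methyl carbonate group. The step as drawn is `COC(=O)Oc1c[cH:3][cH:8][cH:9][c:1]1[O:11][CH2:4][CH:7]=[CH2:5]>>COC(=O)OC1=C[CH:3]=[CH:8][C@H:9]([CH2:5][CH:7]=[CH2:4])[C:1]1=[O:11]`.

As drawn, from left to right, this step is a Claisen-type [3,3]-sigmatropic rearrangement of an allyl vinyl or allyl aryl ether, sulfide or amine.

Reading the two sides against each other, C9-C5 forms and O11-C4 breaks. C1-O11 rises to a double bond, C4-C7 gains double-bond character, and C7-C5 drops to a single bond. Inside the ring, C9-C1 and C9-C8 drop to single bonds and C8-C3 rises to a double bond. On the right, C1 is a ketone carbon and C9 holds one hydrogen and the chain, now attached through C5, with C4 as its free methylene end. The carbonate group stays on its ring carbon.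

From these structures one would expect the loss of the benzene ring to be the main cost. The forecaster judged that the carbonate group next door should add less to the barrier than that loss. The forecaster reasoned that the plain allyl chain would offer no extra help at C5 or C7. The forecaster thought that stretching O11-C4 would be the cheaper motion, since the new bond at C9 would disturb the ring. So O11-C4 should change before C9-C5. The forecaster assumed that the product would be less stable than the reactant, so the transition state should be late. It expected one continuous stage over a single saddle point.

Now the numbers: the level is B3LYP-D3(BJ)/def2-SVP in the gas phase, the energies are given in electronic energy and a barrier is counted from the minimum at the reactant end of the path, unless something else is named. By bond order is meant the Wiberg bond order in the IAO basis.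

The two bonds to watch are O11-C4 and C9-C5. 26% into the stretch of the path in which the bonds change, the electronic energy at B3LYP-D3(BJ)/def2-SVP in the gas phase stands at 21.1 kcal/mol above the minimum at the reactant end of the path; C9-C5 is 2.53 Å long (bond order 0.09), O11-C4 is 1.78 Å long (0.65).

Where does the transition state lie? The transition state comes at 57% of the stretch of the path in which the bonds change. The blind forecast that the transition state would be late does not hold: at the transition state the two forming and breaking bonds stand, on average, at 54% of their change in bond order; under 40% counts as early and over 60% as late, so it is central; the per cent of the stretch measures something else, the place on the way.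

How high is that saddle point? The climb comes out as a 36.9 kcal/mol barrier in electronic energy above the minimum at the reactant end of the path at ωB97M-V/def2-TZVP//B3LYP-D3(BJ)/def2-SVP in the gas phase. Along the path itself the calculation has a 29.2 kcal/mol barrier in electronic energy above the minimum at the reactant end of the path at B3LYP-D3(BJ)/def2-SVP in the gas phase. The blind forecast of 33.0 kcal/mol for the barrier in electronic energy above the minimum at the reactant end of the path at B3LYP-D3(BJ)/def2-SVP in the gas phase lies 3.8 kcal/mol over the calculated value.

Do the two bonds change together or one after the other? The blind forecast that O11-C4 would change before C9-C5 along the path holds: along the path O11-C4 changes before C9-C5. O11-C4 has made half of its change by 40% of the stretch of the path in which the bonds change, and C9-C5 has made half of its change by 66% of that stretch. As for the shape of the profile, the blind forecast that the path would run in one stage holds: the path runs in one stage.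

On the descent, C9 and C5 are the atoms to look at, with O11 and C4 beside them. 74% into the stretch of the path in which the bonds change, the electronic energy at B3LYP-D3(BJ)/def2-SVP in the gas phase stands at 26.6 kcal/mol above the minimum at the reactant end of the path; C9-C5 is 2.02 Å long (bond order 0.57), O11-C4 is 2.35 Å long (0.13).

From the point at 74% of that stretch the energy has 17.7 kcal/mol yet to fall to the minimum at the product end of the path. The step as a whole comes with an 8.9 kcal/mol reaction energy in electronic energy between the minima at the two ends of the path at B3LYP-D3(BJ)/def2-SVP in the gas phase.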